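The bonds to be made in `O=c1o[cH:4][cH:8][cH:6][c:3]1Cl.c1csc([C:5]#[CH:1])c1>>O=C1O[C@@H:4]2[CH:8]=[CH:6][C@@:3]1(Cl)[C:5](c1cccs1)=[CH:1]2` are C3-C5 and C4-C1. The step drawn here, read from left to right, is a Diels-Alder reaction of a 2-pyrone with an alkyne.

The pyrone, `O=c1o[cH:4][cH:8][cH:6][c:3]1Cl`, is a six-membered ring of five carbons and one oxygen. The ring oxygen is bonded to C4 and to a carbonyl carbon, and that carbonyl carbon is bonded to C3, so the ring contains a cyclic ester group. From C3 the ring continues through C6 and C8 to C4. Its double bonds lie at C3-C6 and C8-C4, with the single bond C6-C8 between them. Chlorine stands on C3, and C6, C8 and C4 each bear one hydrogen. The alkyne, `c1csc([C:5]#[CH:1])c1`, is terminal: C1 bears a hydrogen, and C5 bears a thiophene ring, attached through the carbon next to sulfur.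

The alkyne carbons join the two ends of the four-carbon unit C3, C6, C8, C4. C5, with its thiophene ring, bonds to C3, the carbon with chlorine. C1, with its hydrogen, bonds to C4, the carbon with the ring oxygen. In the same step, C3-C6 and C8-C4 each drop to a single bond, C6-C8 rises to a double bond, and the C5-C1 triple bond becomes a double bond. No bond breaks outright.

The product contains a new six-membered carbocycle of C3, C6, C8, C4, C1 and C5, with the ester group as a bridge between C3 and C4. C3 now bears chlorine, the carbonyl carbon, C6 and C5, while C4 bears hydrogen, the ring oxygen, C8 and C1. Both are drawn as stereocentres.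

In this class two molecules meet at the saddle point; level, geometries and harmonic frequencies: B3LYP-D3(BJ)/def2-SVP, gas phase; both barriers count from the separated molecules. Added here is the change in zero-point energy, the energy that a molecule's vibrations keep even at absolute zero. A correction of +0.5 kcal/mol leads from 12.2 kcal/mol in electronic energy to 12.7 kcal/mol with zero-point energy. In the 157 reactions counted for this class the median correction is +0.7 kcal/mol, four in five from +0.5 kcal/mol to +1.0 kcal/mol. For a further reaction of the class: its electronic barrier plus 0.7 kcal/mol, margin 0.3 kcal/mol: enough in at least four of five counted reactions. 12.2 kcal/mol plus 0.7 kcal/mol makes 12.9 kcal/mol; computed: 12.7 kcal/mol; the gap, 0.2 kcal/mol, lies inside the margin. B3LYP-D3(BJ)/def2-SVP puts this step's electronic barrier too low: on the same geometries ωB97M-V/def2-TZVP gives 20.8 kcal/mol.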